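`N#Cc1ccc([C@@H:7]2[CH2:3][C@H:4]3[CH:11]=[CH:9][C@@H:1]2[CH:6]=[CH:10]3)cc1>>N#Cc1ccc([CH:7]=[CH2:3])cc1.[cH:4]1[cH:11][cH:9][cH:1][cH:6][cH:10]1`

`O=C(C(F)(F)F)[C@@H:7]1[CH2:3][C@@H:4]2[CH:11]=[CH:9][C@H:1]1[CH:6]=[CH:10]2>>O=C(C(F)(F)F)[CH:7]=[CH2:3].[cH:4]1[cH:11][cH:9][cH:1][cH:6][cH:10]1`

One class holds both reactions shown: taken from left to right as drawn, either one is a retro-Diels-Alder loss of an alkene from a bicyclooctadiene to an arene.

Both members start from one molecule with the same bicyclooctadiene frame and end as two separate molecules, one of which is benzene in each case. On the left-hand side, C1 and C4 are the bridgeheads, joined by three two-carbon bridges: C6-C10 and C11-C9, each drawn as a double bond, and the saturated bridge C7-C3. On the right-hand side, C1, C6, C10, C4, C11 and C9 make up the benzene ring, and C7 and C3 make up the alkene. Two bonds are gone, C4-C3 and C1-C7, and these are the two links between the two sets of atoms. C7-C3, single on the left-hand side, rises to a double bond. C4-C11, C4-C10, C9-C1 and C1-C6, also single there, gain double-bond character as ring bonds of benzene, and C11-C9 and C6-C10 are no longer drawn as isolated double bonds.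

The one group that is changed stands on C7. The 4-cyanophenyl member carries a 4-cyanophenyl group, bonded through a ring carbon, with the cyano group on the ring position opposite that carbon. The trifluoroacetyl member carries a trifluoroacetyl group, bonded through its carbonyl carbon, which also bears the trifluoromethyl group. On the left-hand side, the group thus sits directly on one atom of the breaking bond C1-C7. On the right-hand side, it sits on the same atom, at one end of the double bond C7-C3, and C3 is a methylene end.

Which member has the lower, that is the more negative, reaction energy is said only for differences above 1.0 kcal/mol; for both members the reaction energy is taken between the separate, relaxed molecules of the two sides, right-hand side less left-hand side; reactants and products keep their gas-phase structures, and the solvent model is applied to these in a single-point calculation; what is compared throughout is the electronic reaction energy at B3LYP-D3(BJ)/def2-SVP. The reaction energies in the gas phase are -8.4 kcal/mol (the 4-cyanophenyl member) and -5.1 kcal/mol (the trifluoroacetyl member): the 4-cyanophenyl member is lower in reaction energy by 3.3 kcal/mol. For the reaction energy in a conductor-like polarizable continuum model of toluene the calculation returns -9.3 kcal/mol for the 4-cyanophenyl member and -6.0 kcal/mol for the trifluoroacetyl member: a difference of 3.3 kcal/mol, and the 4-cyanophenyl member lies lower. On paper, the trifluoroacetyl member's reaction forwards and the 4-cyanophenyl member's backwards add up to an exchange, whose energy is the trifluoroacetyl member's reaction energy less the 4-cyanophenyl member's. Between the gas phase and the conductor-like model of toluene the shifts in reaction energy are -0.9 kcal/mol for the 4-cyanophenyl member, -0.9 kcal/mol for the trifluoroacetyl member; the difference is +3.3 kcal/mol both times: unchanged to the tenth. Within the class (74 counted pairs from 79 reactions), the median shift of a reaction energy is 0.7 kcal/mol in size, the median change of a difference 0.1 kcal/mol; eight in ten differences change by 0.4 kcal/mol or less; 34 pairs can be ranked in the gas phase, and in the conductor-like model of toluene the ranking is unchanged in 33, reversed in none and lost, as too close, in 1; this pair was itself counted for the class. For one more pair from the class, take the difference in the conductor-like model of toluene to be its value in the gas phase: within 0.4 kcal/mol of that value eight times out of ten; in 33 of the 34 ranked pairs the lower member stays the same; single reaction energies are shifted at least twice as much, 0.7 kcal/mol against 0.1 kcal/mol in the median; agreement between the two settings is counted; the accuracy of the continuum model is a separate matter. The rule holds exactly here: the difference is the same to the tenth at both settings; in the gas phase as in the conductor-like model of toluene, the lower reaction energy belongs to the 4-cyanophenyl member.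

How often such an estimate holds was counted on some computed cases of the class; for further cases it may hold less often.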